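The organic partner is a dibromobenzothiadiazine dioxide, with a cyclobutylamino group on its amidine carbon, and it stands here beside a copper complex:

`O=S1(=O)NC(NC2CCC2)=Nc2c[c:2]([Br:4])c(Br)cc21.[Cu:3]<-1(<-[n]2ccccc2-c2[n]1cccc2)[N:1]1CCCC1=O>>[Cu:3]<-1([N:1]2CCCC2=O)([c:2]2cc3c(S(=O)(NC(=N3)NC3CCC3)=O)cc2Br)(<-[n]2c(cccc2)-c2[n]1cccc2)[Br:4]`

The step is an oxidative addition of an aryl halide to a neutral copper complex. At the start the two molecules lie together as one complex. At the start the aryl halide lies beside the complex and is not bound to Cu3, so the barrier holds its whole approach. In the starting complex Cu3 bears bipyridine and a deprotonated pyrrolidinone. The lactam ring is attached through N1, the nitrogen beside its carbonyl group. The source of coordinates and energies is a neural network potential named OrbMol v2. As drawn, Cu3-C2 and Cu3-Br4 form, and C2-Br4 breaks. The carbon next to C2 carries the second bromine, and the fused ring carries the sulfonyl group and the cyclobutylamino group.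

The forecaster was given the structures, the type of step, the method and a remark on the start, and no number. The forecaster judged the bipyridine a firm neutral donor and the deprotonated nitrogen N1 a strong anionic one, and it reasoned that together they made Cu3 electron-rich and able to push density into the carbon-bromine antibonding orbital. It also expected copper to give up its filled shell reluctantly, which kept the insertion costly. It reasoned that the sulfonyl group, the amidine-like unit and the inductive pull of the neighbouring bromine lowered the acceptor orbital at C2-Br4 and stabilised negative charge building on the ring, while it judged the crowding from that ortho bromine slight. It expected the contacts holding the aryl halide beside the complex, probably to the acidic ring hydrogen and through stacking, to be partly lost on the way up, and it judged that the barrier had no cationic help in separating charge. For the product, it reasoned that strong new Cu3-C2 and Cu3-Br4 bonds stood against a crowded centre in a state poorly suited to copper, and it judged the step modestly uphill. From that uphill step it expected a late saddle point, with Cu3-C2 nearly formed and C2-Br4 stretched well past its usual length in a triangular arrangement.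

OrbMol v2 was fitted to ωB97M-V/def2-TZVPD, and a small network taught at this level on similar steps corrected the electronic energies. All three points were treated with paired spins, as a singlet. Numbers mean gas-phase electronic energy, measured from the starting form. The calculation finds a climb of 27.8 kcal/mol to the saddle point. The barrier starts from a single conformer and arrangement of the partners, and a lower one is not ruled out. The guess for the barrier, 25.0 kcal/mol, was 2.8 kcal/mol too low. The end lies 21.8 kcal/mol above the start, which leaves 6.0 kcal/mol for the reverse step. For end minus start the forecast came to 7.0 kcal/mol, 14.8 kcal/mol too low.

Attention then turns to the bond that breaks. In the starting form C2-Br4 is 1.89 Å, at the top of the barrier 2.23 Å, in the final form 2.93 Å. The guess of 2.22 Å for C2-Br4 in the transition state proved 0.01 Å too short. The bonds to the metal follow. Cu3-C2 is 2.01 Å at the top of the barrier and 1.88 Å in the final form. On Cu3-C2 at the saddle point the forecaster named 2.02 Å, which is 0.01 Å too long. Cu3-Br4 is 2.38 Å at the top of the barrier and 2.33 Å in the final form. Cu3-N1 is 1.95 Å at the top of the barrier and 1.90 Å in the final form. The angles at Cu3 complete the picture of the new copper centre. At the top of the barrier the angle C2-Cu3-Br4 is 60°, in the final form 88°. The angle N1-Cu3-C2 passes from 99° at the top of the barrier to 85° in the final form. At the end of this step one nitrogen of the chelating ligand is held only loosely by copper.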